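How high is the barrier of the step `C[O:8][C:1](C)(C)[C@H:3](N)[C:2](=O)O>>C[O:8][C@H:3](N)[C:1](C)(C)[C:2](=O)O`, how long are the changing bonds at its transition state, and where on the path does that transition state stand?

The forecaster pictured the carboxyl carbon C2 and the methoxy oxygen O8 passing each other in a single four-center exchange. The forecaster reasoned that two bonds would be partly broken and two partly made at once, in a four-membered geometry with poor orbital overlap. The amino group on C3 should donate into the center that develops as C3-C2 weakens, and the two methyl groups on C1 should stabilize that carbon as the oxygen pulls away. The forecaster expected this ionic character to soften the barrier. The forecaster judged the barrier by the range typical of neutral concerted group exchanges. The forecaster reasoned that a nearly thermoneutral reaction would place the transition state near the middle of the path, and it concluded that the position would be central. The forecaster expected C3-C2 to be stretched at the transition state. The forecaster reasoned that C3-O8 should be the shorter of the two, since it assumed carbon-oxygen bonds to run shorter than carbon-carbon bonds.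

Now the calculation, starting from the drawn structures. In the reactant, O8 is bonded to C1 and C2 is bonded to C3. In the product, O8 is bonded to C3 and C2 is bonded to C1. So C1-C2 and C3-O8 form, while C3-C2 and C1-O8 break, and the reacting atoms make a ring of four atoms at the transition state. C3 keeps its amino group and C1 keeps its two methyl groups.

The path has a single stage, and the saddle point on it has a single imaginary frequency of 739i cm-1. C1-C2 makes up 31% of the stretching of the four forming and breaking bonds in the imaginary mode, and C1-O8 makes up 27% of the stretching of the four forming and breaking bonds in the imaginary mode. C3-C2 makes up 24% of the stretching of the four forming and breaking bonds in the imaginary mode, and C3-O8 makes up 18% of the stretching of the four forming and breaking bonds in the imaginary mode.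

The bond that C2 leaves starts from a C3-C2 distance of 1.52 Å at the reactant end of the path, and the saddle point has a C3-C2 distance of 2.26 Å at the transition state. The forecast of 2.15 Å for C3-C2 was 0.11 Å too short, which counts as a hit. The bond that O8 makes ends at a C3-O8 distance of 1.42 Å at the product end of the path, and the saddle point has a C3-O8 distance of 2.20 Å at the transition state. The forecast of 2.02 Å for C3-O8 was 0.18 Å too short. The bond that O8 leaves starts from a C1-O8 distance of 1.44 Å at the reactant end of the path, and the saddle point has a C1-O8 distance of 2.08 Å at the transition state. The bond that C2 makes ends at a C1-C2 distance of 1.53 Å at the product end of the path, and the saddle point has a C1-C2 distance of 2.23 Å at the transition state.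

How high does this saddle point stand? What follows is electronic energy at ωB97M-V/def2-TZVP on geometries from B3LYP-D3(BJ)/def2-SVP in the gas phase wherever nothing else is named, with each barrier counted from the minimum at the reactant end of the path. The calculation gives a 91.8 kcal/mol barrier in electronic energy above the minimum at the reactant end of the path at ωB97M-V/def2-TZVP//B3LYP-D3(BJ)/def2-SVP in the gas phase. The blind forecast of 55.0 kcal/mol for the barrier in electronic energy above the minimum at the reactant end of the path at ωB97M-V/def2-TZVP//B3LYP-D3(BJ)/def2-SVP in the gas phase was 36.8 kcal/mol too low. For the whole step, the computed figure is a -7.6 kcal/mol reaction energy in electronic energy between the minima at the two ends of the path at ωB97M-V/def2-TZVP//B3LYP-D3(BJ)/def2-SVP in the gas phase. At this level, the step is further downhill than the nearly thermoneutral reaction that the forecaster assumed.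

Next come the electrons at the saddle point. Bond orders are Wiberg bond orders in the IAO basis and charges are IAO charges, at B3LYP-D3(BJ)/def2-SVP. The reactant end carries a charge of 0.51 e on C2 at the reactant end of the path, and the saddle point carries a charge of 0.33 e on C2 at the transition state. For the oxygen, the reactant end carries a charge of -0.39 e on O8 at the reactant end of the path, and the saddle point carries a charge of -0.63 e on O8 at the transition state.

The two bonds that break show a C3-C2 bond order of 0.21 and a C1-O8 bond order of 0.27. The two bonds that form show a C1-C2 bond order of 0.27 and a C3-O8 bond order of 0.14. C3-C2 has covered 78% of the way to its product bond order, and C1-O8 has covered 72% of the way to its product bond order. C1-C2 has covered 28% of the way to its product bond order, and C3-O8 has covered 13% of the way to its product bond order. C3-C2 is further along than C1-C2 at the transition state, and C1-O8 is further along than C3-O8 at the transition state. Along the path C3-C2 changes before C1-C2, and along the path C3-O8 lags behind C1-O8. The four forming and breaking bonds have made 48% of their change in bond order on average at the transition state. As for the place of the saddle point on the path, the blind forecast that the transition state would be central holds: this is a central transition state.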